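In `COC(=O)[C:2](C(C)=O)=[N+:3]=[N-:4].C[C:5]#[C:7]C(F)F>>COC(=O)[C@:2]1(C(C)=O)[N:3]=[N:4][C:5](C)=[C:7]1C(F)F`, the diazo carbon C2 carries two carbonyl groups, a methyl ester and an acetyl group, and no hydrogen. C2 is double-bonded to N3, which bears a formal positive charge, and N3 is joined to the terminal atom N4, which bears a formal negative charge. The alkyne is unsymmetrical: C5 carries a methyl group, C7 carries a difluoromethyl group, and neither alkyne carbon bears hydrogen. The step drawn here, read from left to right, is a 1,3-dipolar cycloaddition of a diazo compound to an alkyne. C2 and N4, the two ends of the diazo unit, are the atoms that bond to the alkyne. C2-C7 forms at the carbon bearing the difluoromethyl group and N4-C5 forms at the carbon bearing the methyl group, so two new bonds join the partners. C2-N3 drops to a single bond, and C7-C5 passes from a triple to a double bond. The product is a five-membered ring of C2, N3, N4, C5 and C7 with no formal charges, and it holds one nitrogen-nitrogen double bond and one carbon-carbon double bond. C2 is now a saturated carbon bonded to N3, C7 and both carbonyl groups, and the drawing fixes one configuration at this centre. Both barriers are electronic energies in the gas phase, counted from the complex of the two partners, on geometries from B3LYP-D3(BJ)/def2-SVP. 31.5 kcal/mol at M06-2X/def2-TZVP, 29.3 kcal/mol at ωB97M-V/def2-TZVP: this step's barrier moves by -2.2 kcal/mol between the two. The median move among 54 steps of its class computed alike is -1.5 kcal/mol; between -2.1 kcal/mol and -1.1 kcal/mol fall eight of ten moves: this step lies under the lower end of that span. What carries over to a next step computed alike is the barrier at M06-2X/def2-TZVP plus the class's median, with an allowance of 0.6 kcal/mol, as an estimate of the barrier at ωB97M-V/def2-TZVP: the sum lay that near in eight of ten or more of the steps counted. For this step the sum of 31.5 kcal/mol and the median is 30.0 kcal/mol; the barrier at ωB97M-V/def2-TZVP is 29.3 kcal/mol, 0.7 kcal/mol away, outside the allowance; without the median the distance is 2.2 kcal/mol. This step belongs to the 54 steps counted.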